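`FC(F)(F)c1cccc(C[S:4][O:8][CH2:5][C:9]#[CH:6])c1`

The bonds to be made and broken, C6-S4 and C5-O8, are read from the reaction as drawn: `FC(F)(F)c1cccc(C[S:4][O:8][CH2:5][C:9]#[CH:6])c1>>FC(F)(F)c1cccc(C[S@@:4]([CH:6]=[C:9]=[CH2:5])=[O:8])c1`.

The step drawn here, read from left to right, is a [2,3]-sigmatropic rearrangement of a propargylic sulfenate to an allenyl sulfoxide.

What is the reactant? A chain runs from the benzylic methylene group to S4, then to O8, the methylene carbon C5, C9 and the terminal alkyne carbon C6. S4 and O8 are joined by a single bond, C5 bears two hydrogens, C9 and C6 share a triple bond, and C6 bears one hydrogen. The benzene ring of six atoms carries the trifluoromethyl group meta to the benzylic carbon.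

Which atoms take part? S4, O8, C5, C9 and C6 carry every change, and the benzylic carbon and the aryl ring are drawn the same on both sides. At the saddle point the reacting atoms form a ring of five atoms.

What becomes of the remaining bonds between these atoms? C9-C5 rises to a double bond. O8-S4 rises to a double bond. C6-C9, a triple bond in the reactant, is drawn as a double bond in the product.

What is new in the product? S4 now bears the benzylic carbon, the doubly bonded O8 and C6, and it is drawn as a stereocentre with a defined configuration. C9 stands between two double bonds, and C5 is a methylene end, so an allene chain hangs from sulfur through C6.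

On geometries from B3LYP-D3(BJ)/def2-SVP throughout: electronic energies in the gas phase, with barriers from the reactant at its lowest located minimum. The barrier of this step: 22.0 kcal/mol at B3LYP-D3(BJ)/def2-SVP; 17.1 kcal/mol at B3LYP-D3(BJ)/def2-TZVP; the move, -4.9 kcal/mol. For that change the class's median is -5.3 kcal/mol over 42 steps computed alike; eight of ten lie between -6.0 kcal/mol and -4.3 kcal/mol; this step lies inside that span. Add the class's median to a barrier at B3LYP-D3(BJ)/def2-SVP: in eight of ten or more of these steps the sum lay within 1.0 kcal/mol of the barrier at B3LYP-D3(BJ)/def2-TZVP; on a next step of the class allow for as much. For this step too the sum came within the allowance: 16.7 kcal/mol, 0.4 kcal/mol from its barrier at B3LYP-D3(BJ)/def2-TZVP; without the median added the miss is 4.9 kcal/mol; this step is one of the 42 steps counted.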